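The forecaster saw the drawn step, the level and the medium of the calculation, and no number from it. The bonds that change were given to it as well; every length, charge and energy was hidden from it. The step as drawn is `CC(C)[SiH2:6][C:8](C)=[O:5]>>CC(C)[SiH2:6][O:5][C:8]C`.

The step drawn here, read from left to right, is a 1,2-shift of silicon from carbon to oxygen in an acylsilane.

What do the structures themselves show? On the left, C8 carries a methyl group, a double bond to O5 and the silicon atom Si6, and Si6 bears an isopropyl group and two hydrogens. On the right, Si6 is bonded to O5, and C8 has two neighbours, its methyl group and O5. So Si6-O5 forms, Si6-C8 breaks, and C8-O5 drops to a single bond. The isopropyl group stays on Si6 and the methyl group stays on C8.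

Where should the saddle point lie, and how high? The forecaster judged the product to be the higher-energy species, and it expected the transition state to resemble the product and so to be late. It pictured Si6 bridging C8 and O5 with a partial bond to each. Si6-C8 should be stretched well beyond its normal length at that point, and Si6-O5 should be already fairly short, a bit beyond a normal single bond. The forecaster reasoned that the bridge and the disrupted carbonyl pi system would cost energy, and it expected both costs to appear in the barrier.

What sort of point does the calculation locate? The optimised saddle point has a single imaginary frequency of 174i cm-1, and the path has a single stage. Now the motion itself. Si6-O5 makes up 29% of the stretching of the two forming and breaking bonds in the imaginary mode, and Si6-C8 makes up 71% of the stretching of the two forming and breaking bonds in the imaginary mode.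

How stretched is the breaking bond? The calculation gives Si6-C8 at 1.95 Å at the reactant end of the path and Si6-C8 at 2.06 Å at the transition state. The forecast of 2.25 Å for Si6-C8 is 0.19 Å longer than the calculated value.

And the bond that Si6 is making to O5? The computed path has Si6-O5 at 1.74 Å at the product end of the path, and its saddle point has Si6-O5 at 1.84 Å at the transition state. The forecast of 1.95 Å for Si6-O5 is 0.11 Å longer than the calculated value and counts as a hit.

How high is the climb? The level is ωB97M-V/def2-TZVP//B3LYP-D3(BJ)/def2-SVP in the gas phase and the energies are given in free energy (harmonic, 1 M), unless something else is named; a barrier is counted from the reactant at its lowest located minimum. For the overall step the calculation places a reaction energy in free energy (harmonic, 1 M) between the separate, relaxed molecules of the two sides at ωB97M-V/def2-TZVP//B3LYP-D3(BJ)/def2-SVP in the gas phase that comes to 25.6 kcal/mol. On the geometries optimised at B3LYP-D3(BJ)/def2-SVP, the saddle point's and those of the minima on both sides, the barrier in free energy (harmonic, 1 M) above the reactant at its lowest located minimum in the gas phase comes to 36.5 kcal/mol at B3LYP-D3(BJ)/def2-SVP, 29.3 kcal/mol at M06-2X/def2-TZVP, 36.4 kcal/mol at ωB97X-D/6-311+G(d,p), 36.3 kcal/mol at ωB97X-D/def2-SVP and 29.2 kcal/mol at ωB97M-V/def2-TZVP. The blind forecast of 29.0 kcal/mol for the barrier in free energy (harmonic, 1 M) above the reactant at its lowest located minimum at ωB97M-V/def2-TZVP//B3LYP-D3(BJ)/def2-SVP in the gas phase lies 0.2 kcal/mol under the calculated value and counts as a hit.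

Does a continuum medium move that climb? Going from the gas phase to a conductor-like polarizable continuum model of acetonitrile at B3LYP-D3(BJ)/def2-SVP, in electronic energy, moves the barrier, counted from the reactant at its lowest located minimum, by 0.4 kcal/mol, which counts as about the same. Going from the gas phase to a conductor-like polarizable continuum model of toluene at B3LYP-D3(BJ)/def2-SVP, in electronic energy, moves the barrier, counted from the reactant at its lowest located minimum, by 0.2 kcal/mol, which counts as about the same.

How is charge spread over the three reacting atoms? By bond order is meant the Wiberg bond order in the IAO basis, by charge the IAO charge, at B3LYP-D3(BJ)/def2-SVP. The calculation sets Si6 with a charge of 0.69 e at the reactant end of the path beside Si6 with a charge of 0.93 e at the transition state. For the carbon it has C8 with a charge of 0.15 e at the reactant end of the path beside C8 with a charge of 0.06 e at the transition state. For the oxygen it has O5 with a charge of -0.38 e at the reactant end of the path beside O5 with a charge of -0.45 e at the transition state.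

How far has the reaction come at the saddle point? The optimised structure shows an Si6-O5 bond order of 0.45, an Si6-C8 bond order of 0.46 and a C8-O5 bond order of 1.59. Si6-O5 has covered 64% of the way to its product bond order, and Si6-C8 has covered 51% of the way to its product bond order. The two forming and breaking bonds have made 58% of their change in bond order on average, with a synchronicity of 0.89 at the transition state. The blind forecast that the transition state would be late does not hold: the saddle point is central.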